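Let us put on the board what the forecaster could see: the two drawn structures, the list of bonds that change, the method and the medium. What it could not see is any number from the calculation. The reactant is `C[CH:8]=[C:2]=[CH:3][O:4]O` and the product is `C[CH:8]([C:2]#[CH:3])[O:4]O`. In the reactant O4, which carries the hydroxyl oxygen of the hydroperoxy group, is bonded to C3, one terminus of the cumulated three-carbon unit, and C8, the other terminus, bears the methyl group. In the product O4 is bonded to C8. Between the two pictures C3-O4 breaks and C8-O4 forms. The reacting atoms C8, C2, C3 and O4 make a ring of four atoms at the saddle point.

Now the forecast. The forecaster pictured O4 bridging the two termini. It reasoned that the oxygen would have to keep partial bonding to both carbons at once, so that both carbon-oxygen contacts should be long and weak. The forecaster thought that such a shift has no easy orbital match, and it expected a barrier above the usual range of pericyclic rearrangements. It expected only slight help from the methyl group, which it thought would stabilise positive charge developing on the carbon that receives the oxygen. The forecaster judged the two sides to be close in energy, so it expected a central transition state with its two partial bonds close to symmetric. It guessed that the forming contact would be a little longer than the breaking one, since it thought that bonding to the substituted carbon would come somewhat behind.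

We turn to the calculated saddle point, geometry before energy. There the four-membered ring shows C8-O4 at 2.20 Å and C3-O4 at 2.09 Å at the transition state. On our terms: by bond order is meant the Wiberg bond order in the IAO basis, by charge the IAO charge, at B3LYP-D3(BJ)/def2-SVP on the data set's geometries. For the two contacts to oxygen the calculation gives a bond order of 0.38 for C8-O4 at the transition state and a bond order of 0.40 for C3-O4. On each bond's share of its change: C8-O4 stands at 38% of its change in bond order, and C3-O4 stands at 62% of its change in bond order. For the pair as a whole, the two forming and breaking bonds have made 50% of their change in bond order on average. The carbon skeleton shows a bond order of 1.45 for C8-C2 and a bond order of 2.39 for C3-C2. On the question of charge, the calculation puts 0.01 e on C8, -0.08 e on C3 and -0.33 e on O4.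

How high does this ring stand? A word on conventions: what follows is electronic energy at B3LYP-D3/TZVP in the gas phase wherever nothing else is named, with each barrier counted from the reactant as the data set optimised it on its own. The RGD1 data set reports no path followed from this saddle point at a DFT level; it assigned the saddle point to this reaction with a trained classifier; the energies, at B3LYP-D3/TZVP, are the set's own, and the bond orders and charges are ours, at B3LYP-D3(BJ)/def2-SVP on the set's geometries. For the forward direction the calculation gives a barrier in electronic energy at B3LYP-D3/TZVP in the gas phase (above the reactant as the data set optimised it on its own) that comes to 57.5 kcal/mol. Between the two sides it gives a 1.9 kcal/mol reaction energy in electronic energy at B3LYP-D3/TZVP in the gas phase (between the molecules of the two sides, each as the data set optimised it on its own). For the way back we have a reverse barrier of 55.6 kcal/mol in electronic energy at B3LYP-D3/TZVP in the gas phase (above the product as the data set optimised it on its own).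

Now we go down the board item by item. On the new bond to oxygen: the blind forecast of 2.15 Å for C8-O4 at the transition state is 0.05 Å shorter than the calculated value and counts as a hit. On the old bond to oxygen: the forecast of 2.05 Å for C3-O4 is 0.04 Å shorter than the calculated value and counts as a hit. On the position of the saddle point: the blind forecast that the transition state would be central holds: the transition state is central. On the height: the blind forecast of 44.0 kcal/mol for the barrier in electronic energy at B3LYP-D3/TZVP in the gas phase (above the reactant as the data set optimised it on its own) lies 13.5 kcal/mol under the calculated value.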